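Look at the board: `C[Si:7](C)(C)[C@@H:6]1[CH:4]=[CH:9][C:8](C(=O)C(F)(F)F)=[CH:2]1>>C[Si:7](C)(C)[C@H:4]1[CH:6]=[CH:2][C:8](C(=O)C(F)(F)F)=[CH:9]1`. What sits on the atoms that react? Start at C6, the saturated carbon of the ring on the left. It carries a hydrogen and Si7, and Si7 carries three methyl groups, so C6 bears a trimethylsilyl group. Its two ring neighbours are C4 and C2, and each of those carries one hydrogen and no further group. Next to C4 stands C9, also with one hydrogen. And C8? It lies between C9 and C2, it has no hydrogen, and it bears the trifluoroacetyl group: a carbonyl carbon joined to C8 on one side and to a trifluoromethyl group on the other. So this group stands on a reacting atom, C8, and right next to two more, C2 and C9.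

The step drawn here, read from left to right, is a [1,5]-sigmatropic shift of a silyl group around a cyclopentadiene ring.

Now count the ring on either side of the arrow: five carbons, two carbon-carbon double bonds and one saturated carbon. Which bonds change? Si7-C6 breaks and Si7-C4 forms, and no further bond is drawn as formed or broken. The ring's double bonds shift around it in the same step. C4-C9 drops to a single bond, and C6-C2 rises to a double bond. C8-C2 drops to a single bond, and C9-C8 rises to a double bond.

What do you have on the right, then? The product is `C[Si:7](C)(C)[C@H:4]1[CH:6]=[CH:2][C:8](C(=O)C(F)(F)F)=[CH:9]1`. In it C4 is the saturated carbon, carrying its hydrogen and the trimethylsilyl group, while C6 is joined to C2 by a double bond and C9 to C8 by another. Where does the trifluoroacetyl group end up? It stays on C8. In the reactant, C2 stands between C6 and C8; in the product, C9 stands between C4 and C8. In both structures, then, one ring carbon separates the silyl-bearing carbon from C8. As drawn, the trifluoroacetyl group and the three methyl groups keep every bond they have.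

A bond's progress is the share made of its change in Wiberg bond order from end to end of the path; the energies, electronic, in the gas phase, at B3LYP-D3(BJ)/def2-SVP, count from the minimum at the reactant end of the path. 12.5 kcal/mol is the barrier, -1.4 kcal/mol the reaction energy. At the saddle point Si7-C4 measures 2.24 Å (bond order 0.35) and Si7-C6 measures 2.23 Å (bond order 0.36). There the two forming and breaking bonds have come 49% of their way on the mean; in its class, 152 steps computed alike, the median is 51% and eight of ten lie between 49% and 54%: this step lies at the lower edge of that span, within a point of its end. Of these steps the half with a reaction energy of +1.4 kcal/mol or under has its saddle points at a median of 50%, the other half at 52%: in this class the bonds have come less far at the saddle points of the steps with the lower reaction energies; this step is of the half with the lower reaction energies. Taken class by class, 87 classes computed alike: the classes' saddle points lie at a median of 27% in the third with the most downhill median reaction energies (-107.9 kcal/mol to -31.5 kcal/mol), 39% in the middle third, 51% in the third at the uphill end (-9.5 kcal/mol to +39.7 kcal/mol); this step's class, at +1.4 kcal/mol, belongs to the last third; for related steps textbooks know this direction, the more downhill the earlier the saddle point, as the Hammond postulate. On a next step of this step's class allow for 3 points to either side of the class's median: eight of ten or more of its steps lie within that; less far the lower that next step's reaction energy.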